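How high is the barrier of the step `o1[cH:3][cH:8][cH:5][cH:6]1.N#CC/[N:7]=[CH:1]/c1ccccc1>>N#CC[N:7]1[C@H:6]2O[C@H:3]([CH:8]=[CH:5]2)[C@@H:1]1c1ccccc1`, and what does its transition state look like?

The forecaster saw the structures of both molecules, the bonds that change, the level and the medium, and it saw no number of the calculation. The step drawn here, read from left to right, is a hetero-Diels-Alder reaction of a diene with a heterodienophile. Partner A is `[cH:5]1[cH:8][cH:3]o[cH:6]1`, which bears C3, C5, C6 and C8, and partner B is `N#CC/[N:7]=[CH:1]/c1ccccc1`, which bears C1 and N7.

The structures can be read directly. In partner A, C3 and C6 are the two ring carbons bonded to the oxygen, and C8 and C5 lie between them. In partner B, C1 carries the phenyl group and is doubly bonded to N7, which carries the cyanomethyl group. Two bonds form, C3-C1 and C6-N7. C1-N7 drops to a single bond. C3-C8 and C5-C6 each drop to a single bond, and C8-C5 rises to a double bond. In the product the ring oxygen bridges C3 and C6.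

The forecaster reasoned that partner A would be a reluctant diene because reaction would cost it its aromatic stabilization. It judged partner B to be only weakly activated. It expected neither partner to be strongly polarized. The entropy cost of bringing two molecules together should make the barrier larger still. The forecaster inferred its barrier estimate from these costs.

For the geometry, it expected an uneven transition state. It expected C3-C1 to be shorter and further advanced because C1 would be the electrophilic end of partner B and C3 would carry the highest occupied orbital density. It expected C6-N7 to be longer because the lone pair and the cyanomethyl group would make N7 less willing to accept electron density, but it was mistaken about the cyanomethyl group, which is inductively electron-withdrawing. The forecaster reasoned that the lost stabilization would leave the step only modestly favorable or nearly thermoneutral, and it concluded that the transition state would be central.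

Now to the calculation, which locates a transition state with a single imaginary frequency of 585i cm-1. The optimised structure has C3-C1 at 2.05 Å at the transition state. The forecast of 2.15 Å for C3-C1 proved 0.10 Å too long, which counts as a hit. At the nitrogen end the structure has C6-N7 at 1.96 Å. The forecast of 2.45 Å for C6-N7 proved 0.49 Å too long. The path ends with C3-C1 at 1.58 Å at the product end of the path and C6-N7 at 1.49 Å.

How far have the bonds come at this point? Bond orders are Wiberg bond orders in the IAO basis and charges are IAO charges, at B3LYP-D3(BJ)/def2-SVP. The forming bonds carry a C3-C1 bond order of 0.49 at the transition state and a C6-N7 bond order of 0.49. C3-C1 has made 53% of its change in bond order, and C6-N7 has made 51% of its change in bond order. The two forming bonds have made 52% of their change in bond order on average. The blind forecast that the transition state would be central holds: the transition state is central. The path has a single stage, and along the path C3-C1 and C6-N7 change together. At the transition state, C3-C1 and C6-N7 are about equally far along. C3-C1 makes up 52% of the stretching of the two forming bonds in the imaginary mode, and C6-N7 makes up 48% of the stretching of the two forming bonds in the imaginary mode.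

The ring of partner A carries a C8-C5 bond order of 1.63 at the transition state, a C3-C8 bond order of 1.21 and a C5-C6 bond order of 1.22. Partner B has a C1-N7 bond order of 1.32. Charge moves between the two molecules: partner A has given up 0.20 e of charge at the transition state, and partner B has taken up 0.20 e of charge at the transition state. On the orbital side, the gap from the HOMO of partner A to the LUMO of partner B at B3LYP-D3(BJ)/def2-SVP, 4.5 eV, is smaller than the gap from the HOMO of partner B to the LUMO of partner A at B3LYP-D3(BJ)/def2-SVP, 7.3 eV.

The energies come next. Unless the sentence names something else, read every energy as free energy (low modes after Grimme, 1 M) at ωB97M-V/def2-TZVP on geometries from B3LYP-D3(BJ)/def2-SVP in the gas phase and every barrier as measured from the separated molecules. Turning to the cost of the geometry change, the electronic distortion energy of partner B at B3LYP-D3(BJ)/def2-SVP in the gas phase, 18.6 kcal/mol, is smaller than that of partner A, 29.3 kcal/mol. Against that cost stands an electronic interaction energy of -21.2 kcal/mol between the two distorted partners at the transition state at B3LYP-D3(BJ)/def2-SVP in the gas phase. The overall step comes with a reaction energy of 13.5 kcal/mol at ωB97M-V/def2-TZVP//B3LYP-D3(BJ)/def2-SVP in the gas phase, in free energy (low modes after Grimme, 1 M), between the separate, relaxed molecules of the two sides. The climb in electronic energy comes to a barrier of 26.6 kcal/mol at B3LYP-D3(BJ)/def2-SVP in the gas phase, in electronic energy, above the separated molecules. In free energy the calculation gives a barrier of 40.7 kcal/mol at ωB97M-V/def2-TZVP//B3LYP-D3(BJ)/def2-SVP in the gas phase, in free energy (low modes after Grimme, 1 M), above the separated molecules. The blind forecast of 31.0 kcal/mol for the barrier in free energy (low modes after Grimme, 1 M) above the separated molecules at ωB97M-V/def2-TZVP//B3LYP-D3(BJ)/def2-SVP in the gas phase proved 9.7 kcal/mol too low.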